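`C[Se@@:6]([CH2:7][C:5](c1cccc([N+](=O)[O-])c1)=[CH2:2])=[O:3]>>C[Se:6][O:3][CH2:2][C:5](c1cccc([N+](=O)[O-])c1)=[CH2:7]`

`CC(C)(C)O[C:5](=[CH2:2])[CH2:7][Se@@:6](C)=[O:3]>>CC(C)(C)O[C:5]([CH2:2][O:3][Se:6]C)=[CH2:7]`

The pair shown is made of two reactions of a single class: each time, from left to right as drawn, a [2,3]-sigmatropic rearrangement of an allylic sulfoxide or selenoxide (the Mislow-Evans type).

One group is swapped between the two structures, and it is the substituent on C5: the 3-nitrophenyl member has a 3-nitrophenyl ring there, joined through a ring carbon, and the tert-butoxy member has a tert-butoxy group, joined through its oxygen. On the left-hand side of each reaction stands an allylic selenoxide. Se6 carries a methyl group and O3, and it is bonded to the methylene carbon C7; C7 is bonded to C5, and C5 is doubly bonded to the terminal methylene carbon C2. On the right-hand side stands an open chain in which O3 bridges Se6 and C2, and C7 is the terminal methylene carbon. In both members, the right-hand side has the new bond C2-O3, and C7-Se6 is gone. In the drawing, C5-C7 rises to a double bond, C2-C5 drops to a single bond, and Se6-O3 drops to a single bond. The changed group stands on C5 on both sides. C5 is the middle atom of the three-carbon unit and belongs to both C5-C7 and C2-C5, so the group sits directly on an atom whose drawn bonds change. It is also next to C2 and C7, the carbons of C2-O3 and C7-Se6, and Se6 and O3 lie further off.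

Reactants and products keep the structures optimised at B3LYP-D3(BJ)/def2-SVP, where their harmonic frequencies are computed as well; a difference of 1.0 kcal/mol or less is too close to call; above that, the lower reaction energy is the more negative or less positive one; the reaction energies compared come from the single level B3LYP-D3(BJ)/def2-SVP, for the gas phase; right-hand side less left-hand side, taken between the reactant and the product, each at its lowest located minimum: that is either member's reaction energy; the conditions behind a free energy are an ideal gas at 1 atm for each molecule, and 298.15 K. The reaction energies in electronic energy are -18.7 kcal/mol (the 3-nitrophenyl member) and -16.8 kcal/mol (the tert-butoxy member); the two differ by 1.9 kcal/mol, with the 3-nitrophenyl member the lower. The 3-nitrophenyl member has a reaction energy of -17.4 kcal/mol in free energy, the tert-butoxy member one of -16.3 kcal/mol: a difference of 1.1 kcal/mol, and the 3-nitrophenyl member lies lower. The difference, the tert-butoxy member's reaction energy less the 3-nitrophenyl member's, is itself a reaction energy: that of a formal exchange, the tert-butoxy member's reaction run forwards and the 3-nitrophenyl member's run backwards. The step from electronic energy to free energy changes the reaction energy of the 3-nitrophenyl member by +1.3 kcal/mol and that of the tert-butoxy member by +0.5 kcal/mol; with its sign, the difference is +1.9 kcal/mol before and +1.1 kcal/mol after the change, 0.8 kcal/mol apart. The count for this class covers 66 pairs built from 59 reactions: the median shift of a reaction energy is 0.5 kcal/mol in size, the median change of a difference 0.5 kcal/mol; eight in ten differences change by 0.9 kcal/mol or less; ranking is possible in electronic energy for 39 pairs: in free energy the ranking comes out the same in 33, opposite in none, too close to call in 6; this pair is one of the pairs counted for the class. Looking ahead to the next pair of this class, the difference in electronic energy serves as the estimate in free energy, to within 0.9 kcal/mol eight times out of ten; of the 39 ranked pairs the ranking survives in 33; for a single reaction energy the median shift, 0.5 kcal/mol, is not above the 0.5 kcal/mol by which a difference changes; agreement between the two settings is counted; the accuracy of the harmonic treatment is a separate matter. Carried over unchanged, this pair's difference would be off by 0.8 kcal/mol, within the 0.9 kcal/mol allowed; and the 3-nitrophenyl member keeps the lower reaction energy from electronic energy to free energy.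

How often such an estimate holds was counted on some computed cases of the class; for further cases it may hold less often.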